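`CO[CH2:2][C:3]1([O:7][C:4](SC)=[S:1])CCCC1`

The substrate holds a cyclopentane ring. One ring carbon, C3, carries no hydrogen; it bears O7, which links it to C4 of a thiocarbonyl group with S1 doubly bonded and a methylsulfanyl group as its third substituent. The neighbouring carbon C2 stands outside the ring and carries a methoxy group and, among its hydrogens, H2. The step as drawn is `CO[CH2:2][C:3]1([O:7][C:4](SC)=[S:1])CCCC1>>CO[CH:2]=[C:3]1CCCC1.CS[C:4](=[O:7])[SH:1]`. As drawn, from left to right, this step is a Chugaev elimination. H2-S1 forms, H2-C2 breaks and C3-O7 breaks. C2-C3 rises to a double bond, O7-C4 rises to a double bond and C4-S1 drops to a single bond. The reacting atoms form a ring of six atoms: S1, C4, O7, C3, C2 and H2.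

From these structures the forecaster reasoned that positive charge should build at C3 in the cyclic transition state. The forecaster judged that a tertiary ring carbon should stabilise that charge and lower the barrier. The forecaster thought that the methoxy group should let the forming enol ether offer some stabilisation already at the transition state. The forecaster concluded that the barrier should lie a bit below that of a simple secondary xanthate. For the overall change, the forecaster reasoned that replacing a weak carbon-sulfur double bond with a carbon-oxygen double bond should be strongly favourable. The conjugated enol ether should add to that gain. The forecaster judged the remaining bond changes to be roughly balanced to mildly unfavourable, and it expected the step to be clearly downhill on the electronic surface.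

How high is the barrier? Energies are given in electronic energy at ωB97M-V/def2-TZVP//B3LYP-D3(BJ)/def2-SVP in the gas phase and a barrier is counted from the reactant at its lowest located minimum, unless something else is named. For the saddle point the calculation finds a barrier of 34.3 kcal/mol in electronic energy above the reactant at its lowest located minimum at ωB97M-V/def2-TZVP//B3LYP-D3(BJ)/def2-SVP in the gas phase. The blind forecast of 31.0 kcal/mol for the barrier in electronic energy above the reactant at its lowest located minimum at ωB97M-V/def2-TZVP//B3LYP-D3(BJ)/def2-SVP in the gas phase proved 3.3 kcal/mol too low.

The same geometries serve for other levels. Level after level on the same structures (the saddle point and the minima on both sides, from B3LYP-D3(BJ)/def2-SVP), the barrier in electronic energy above the reactant at its lowest located minimum in the gas phase reads 27.7 kcal/mol at B3LYP-D3(BJ)/def2-SVP, 29.1 kcal/mol at B3LYP/6-31G(d), 35.4 kcal/mol at M06-2X/def2-TZVP, 29.5 kcal/mol at PBE0-D3(BJ)/def2-TZVP and 34.3 kcal/mol at ωB97M-V/def2-TZVP. Each shift can be counted from the level that produced the geometries. Taking the levels in turn, in electronic energy in the gas phase, the change from B3LYP-D3(BJ)/def2-SVP to B3LYP/6-31G(d)//B3LYP-D3(BJ)/def2-SVP raises the barrier, counted from the reactant at its lowest located minimum, by 1.4 kcal/mol. Next, in electronic energy in the gas phase, the change from B3LYP-D3(BJ)/def2-SVP to M06-2X/def2-TZVP//B3LYP-D3(BJ)/def2-SVP raises the barrier, counted from the reactant at its lowest located minimum, by 7.7 kcal/mol. Likewise, in electronic energy in the gas phase, the change from B3LYP-D3(BJ)/def2-SVP to PBE0-D3(BJ)/def2-TZVP//B3LYP-D3(BJ)/def2-SVP raises the barrier, counted from the reactant at its lowest located minimum, by 1.8 kcal/mol.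

What remains is where the step leads. The path closes with a 4.6 kcal/mol reaction energy in electronic energy between the minima at the two ends of the path at B3LYP-D3(BJ)/def2-SVP in the gas phase. The path also shows a 7.0 kcal/mol reaction energy in electronic energy between the minima at the two ends of the path at ωB97M-V/def2-TZVP//B3LYP-D3(BJ)/def2-SVP in the gas phase. The final figure is a 10.4 kcal/mol reaction energy in electronic energy between the separate, relaxed molecules of the two sides at ωB97M-V/def2-TZVP//B3LYP-D3(BJ)/def2-SVP in the gas phase. The blind forecast of -12.0 kcal/mol for the reaction energy in electronic energy between the separate, relaxed molecules of the two sides at ωB97M-V/def2-TZVP//B3LYP-D3(BJ)/def2-SVP in the gas phase proved 22.4 kcal/mol too low.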